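`CO[C:2]([O:3][CH2:7][C:9](Oc1ccccc1)=[CH2:6])=[S:4]>>CO[C:2](=[O:3])[S:4][CH2:6][C:9](Oc1ccccc1)=[CH2:7]`

`COc1cccc([C:9](=[CH2:6])[CH2:7][O:3][C:2](OC)=[S:4])c1>>COc1cccc([C:9]([CH2:6][S:4][C:2](OC)=[O:3])=[CH2:7])c1`

Each of the two reactions drawn here, read from left to right, is a [3,3] rearrangement of an O-allylic thiono compound to the S-allylic thiolo compound, drawn as one step.

What stays the same in both reactions is the reacting frame. In the phenoxy member and in the 3-methoxyphenyl member alike, C2 carries a methoxy group, a double bond to S4 and a single bond to O3. O3 is joined to the methylene carbon C7, C7 to C9, and C9 by a double bond to the terminal methylene carbon C6. The reacting atoms C2, O3, C7, C9, C6 and S4 make up a ring of six atoms, closed by the new bond between S4 and C6.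

In the one drawn step, S4-C6 forms and O3-C7 breaks. C2-O3 rises to a double bond, S4-C2 drops to a single bond, C7-C9 rises to a double bond and C9-C6 drops to a single bond.

The one group that differs stands on C9. In the phenoxy member, C9 carries an oxygen atom that bears a phenyl ring. In the 3-methoxyphenyl member, a carbon of the benzene ring is bonded to C9 directly, and a methoxy group stands on that ring at the meta position. Neither the bond that forms nor the bond that breaks touches C9: it lies next to C6, the carbon of the forming bond, and next to C7, the carbon of the breaking bond.

Each product has C2 with a double bond to O3, its methoxy group and a single bond to S4. S4 is joined to C6, C6 to C9, and C9 by a double bond to C7, now the terminal methylene carbon.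

The kind of energy and the level stay the same throughout: electronic energy, at B3LYP-D3(BJ)/def2-SVP; both members' barriers are counted from the reactant at its lowest located minimum; each structure is the one optimised in the gas phase, with the solvent model added by a single-point calculation; two barriers that lie 1.0 kcal/mol or less apart count as too close to call. The members are compared by their chair transition states, and the boat ones are left out. In the gas phase the calculation gives 29.0 kcal/mol for the phenoxy member and 26.2 kcal/mol for the 3-methoxyphenyl member: the 3-methoxyphenyl member has the lower barrier, by 2.8 kcal/mol. In a conductor-like polarizable continuum model of toluene, the phenoxy member has a barrier of 28.2 kcal/mol and the 3-methoxyphenyl member one of 25.0 kcal/mol; between the two lies a gap of 3.2 kcal/mol, the 3-methoxyphenyl member being the lower. Set against the gas phase, the conductor-like model of toluene moves the phenoxy member's barrier by -0.8 kcal/mol and the 3-methoxyphenyl member's by -1.2 kcal/mol; with its sign, as the 3-methoxyphenyl member's barrier less the phenoxy member's, the gap reads -2.8 kcal/mol and then -3.2 kcal/mol: a move of 0.4 kcal/mol. With 143 pairs of 121 reactions of this class counted, a barrier's move has a median size of 0.9 kcal/mol, a gap's move one of 0.3 kcal/mol, and eight of ten gaps move by no more than 0.7 kcal/mol; counted over the 79 pairs whose gap is called in the gas phase: the same order in the conductor-like model of toluene in 72, the other order in none, too close to call in 7; the count takes in this pair too. Turning to a further pair of the class, the gap in the conductor-like model of toluene is estimated as the gap in the gas phase, plus or minus 0.7 kcal/mol in eight cases of ten; a single barrier is another matter: its median move, 0.9 kcal/mol, is at least twice the gap's, 0.3 kcal/mol; these numbers are on the change of medium alone, not on how true the continuum model is. The gap of this pair moves by 0.4 kcal/mol, which lies within the 0.7 kcal/mol that covers eight cases of ten; and the order stands: the lower barrier is the 3-methoxyphenyl member's in the gas phase and in the conductor-like model of toluene.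

How often such an estimate holds was counted on some computed cases of the class; for further cases it may hold less often.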